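For the step drawn below, how high is the barrier, and how long are the forming bonds at the saddle point?

The reaction as drawn is `c1cc(ccc1-c1nc2cc(ccc2nc1)NC[C:1]#[CH:8])F.[N+:4](=[N-:3])=[N:6]Cc1ccc(F)cc1>>C([n:6]1[n:4][n:3][c:1]([cH:8]1)CNc1cc2c(cc1)ncc(n2)-c1ccc(F)cc1)c1ccc(cc1)F`. C8 is the terminal alkyne carbon and bears a hydrogen. C1 is the internal alkyne carbon, and it bears the methylene that joins the alkyne to an amine nitrogen on the fused bicyclic ring system. That ring system also carries a fluorophenyl ring. The azide is a chain of three nitrogens: N6 is bonded to the benzylic carbon of the fluorobenzyl group, N4 stands in the centre with a formal positive charge, and N3 is the terminal atom with a formal negative charge. The bonds C8-N6 and C1-N3 form. The product holds a five-membered triazole ring.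

This is a cycloaddition of an azide to a terminal alkyne that gives the 1,4-triazole.

The forecaster was shown the drawings, the changing bonds, the method and the questions, and no number. The forecaster reasoned that the methylene would insulate the alkyne from the ring system and the aniline-type nitrogen. The forecaster concluded that the alkyne would behave like a simple alkyl alkyne. It reasoned that the benzylic carbon would insulate the azide from the fluoroaryl ring in the same manner. Neither partner would then count as strongly activated. The forecaster judged that the azide would give up its linearity and the alkyne would bend at both carbons. The barrier should then be the ordinary one for an unactivated azide and alkyne, with the cost of bending both partners as its main part. The forecaster thought that N6 would carry the larger orbital coefficient and would meet the unsubstituted carbon C8. C8-N6 should therefore be the shorter forming bond at the transition state, and C1-N3 should be the longer one.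

The neural network potential OrbMol v2 provided geometries and energies. The potential aims to copy ωB97M-V/def2-TZVPD. A small network trained on like steps at the potential's target DFT level corrected geometries and energies alike. Turning to the energies, counting starts at the complex of the two partners, with gas-phase electronic energy. The calculation gives a 22.7 kcal/mol barrier. The blind guess of 21.0 kcal/mol for the barrier was 1.7 kcal/mol too low. Next comes a -70.2 kcal/mol reaction energy, from start to end of the path. The new ring shows C8-N6 of length 1.35 Å at the path's product end and a C1-N3 distance of 1.36 Å in the path's last minimum. The start is one located arrangement of the partners, in one conformer, which need not be the lowest.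

Now the saddle point itself. Bond orders (Wiberg) and charges stem from GFN2-xTB. Among the forming bonds the computation gives C8-N6 with a bond order of 0.28 in the transition structure and C1-N3 with a bond order of 0.27. Beside them stand C8-C1 with a bond order of 2.57, N6-N4 with a bond order of 1.45 and N4-N3 with a bond order of 2.10.

The optimised structure shows C8-N6 of length 2.10 Å at the transition state. The guess of 2.03 Å for C8-N6 was 0.07 Å too short. For the bond to the terminal nitrogen, the same structure has C1-N3 of length 2.16 Å in the transition structure. The guess of 2.22 Å for C1-N3 proved 0.06 Å too long.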